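For the step `CO[C:9]1=[C:8](OC)[C@@H:4](F)[C:1]1=O>>CO[C:9](/[C:8](OC)=[CH:4]/F)=[C:1]=O`, how high is the barrier, and how far does that number differ from one level of theory to another?

The bond that has to break is C1-C4, and no bond has to be made between atoms that stand apart in the reactant. Two bonds gain order instead: C1-C9 rises to a double bond and C8-C4 rises to a double bond. In the same step C9-C8 drops to a single bond. The drawn reactant has a four-membered ring of C1, C4, C8 and C9, with C1 bearing the carbonyl oxygen, C4 the fluorine and a hydrogen, and C8 and C9 a methoxy group each. With C1-C4 broken the ring is open, so the product is a chain: C1 keeps its oxygen and is doubly bonded to C9 as well, and C4 with its fluorine is doubly bonded to C8. The step drawn here, read from left to right, is an electrocyclic ring opening of a cyclobutenone to a vinylketene.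

The saddle point and the minima on both sides were optimised at B3LYP-D3(BJ)/def2-SVP, and every other level in this answer is a single point on those structures. Three things are open. How high is the saddle point above the reactant at the level of the structures? What do the other levels give for the same saddle point? And how far does each of those barriers lie from the first one?

The level is B3LYP-D3(BJ)/def2-SVP in the gas phase and the energies are given in electronic energy, unless something else is named; a barrier is counted from the minimum at the reactant end of the path. The step has a barrier in electronic energy above the minimum at the reactant end of the path at B3LYP-D3(BJ)/def2-SVP in the gas phase that comes to 27.2 kcal/mol. Two further basis sets come next. The first brings a barrier in electronic energy above the minimum at the reactant end of the path at B3LYP-D3(BJ)/6-31G(d)//B3LYP-D3(BJ)/def2-SVP in the gas phase that comes to 27.3 kcal/mol. The second brings a barrier in electronic energy above the minimum at the reactant end of the path at B3LYP-D3(BJ)/def2-TZVP//B3LYP-D3(BJ)/def2-SVP in the gas phase that comes to 26.5 kcal/mol. Three levels built on other functionals remain. The step then has a barrier in electronic energy above the minimum at the reactant end of the path at M06-2X/6-311+G(d,p)//B3LYP-D3(BJ)/def2-SVP in the gas phase that comes to 31.5 kcal/mol. Next in line stands a barrier in electronic energy above the minimum at the reactant end of the path at ωB97M-V/def2-TZVP//B3LYP-D3(BJ)/def2-SVP in the gas phase that comes to 31.8 kcal/mol. The last of the three is a barrier in electronic energy above the minimum at the reactant end of the path at ωB97X-D/def2-TZVP//B3LYP-D3(BJ)/def2-SVP in the gas phase that comes to 32.3 kcal/mol.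

Now the product end of the path. The step comes with a 20.1 kcal/mol reaction energy in electronic energy between the minima at the two ends of the path at B3LYP-D3(BJ)/def2-SVP in the gas phase. For the two further basis sets the calculation has a 21.0 kcal/mol reaction energy in electronic energy between the minima at the two ends of the path at B3LYP-D3(BJ)/6-31G(d)//B3LYP-D3(BJ)/def2-SVP in the gas phase and an 18.9 kcal/mol reaction energy in electronic energy between the minima at the two ends of the path at B3LYP-D3(BJ)/def2-TZVP//B3LYP-D3(BJ)/def2-SVP in the gas phase. The three remaining levels carry a 21.5 kcal/mol reaction energy in electronic energy between the minima at the two ends of the path at M06-2X/6-311+G(d,p)//B3LYP-D3(BJ)/def2-SVP in the gas phase, a 22.6 kcal/mol reaction energy in electronic energy between the minima at the two ends of the path at ωB97M-V/def2-TZVP//B3LYP-D3(BJ)/def2-SVP in the gas phase and a 23.8 kcal/mol reaction energy in electronic energy between the minima at the two ends of the path at ωB97X-D/def2-TZVP//B3LYP-D3(BJ)/def2-SVP in the gas phase.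

That leaves each barrier set against the level of the structures, in the same order. For the first basis set, in electronic energy in the gas phase, the change from B3LYP-D3(BJ)/def2-SVP to B3LYP-D3(BJ)/6-31G(d)//B3LYP-D3(BJ)/def2-SVP moves the barrier, counted from the minimum at the reactant end of the path, by 0.1 kcal/mol, which counts as about the same. For the second, in electronic energy in the gas phase, the change from B3LYP-D3(BJ)/def2-SVP to B3LYP-D3(BJ)/def2-TZVP//B3LYP-D3(BJ)/def2-SVP moves the barrier, counted from the minimum at the reactant end of the path, by 0.7 kcal/mol, which counts as about the same. Turning to the remaining levels, in electronic energy in the gas phase, the change from B3LYP-D3(BJ)/def2-SVP to M06-2X/6-311+G(d,p)//B3LYP-D3(BJ)/def2-SVP raises the barrier, counted from the minimum at the reactant end of the path, by 4.3 kcal/mol. Next, in electronic energy in the gas phase, the change from B3LYP-D3(BJ)/def2-SVP to ωB97M-V/def2-TZVP//B3LYP-D3(BJ)/def2-SVP raises the barrier, counted from the minimum at the reactant end of the path, by 4.6 kcal/mol. Finally, in electronic energy in the gas phase, the change from B3LYP-D3(BJ)/def2-SVP to ωB97X-D/def2-TZVP//B3LYP-D3(BJ)/def2-SVP raises the barrier, counted from the minimum at the reactant end of the path, by 5.2 kcal/mol.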